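`Fc1c(F)c(F)c([N:8]=[N+:1]=[N-:2])c(F)c1F.COC(=O)C[C:4]#[CH:9]`

N8-C4 and N2-C9 are the two bonds to be made in `Fc1c(F)c(F)c([N:8]=[N+:1]=[N-:2])c(F)c1F.COC(=O)C[C:4]#[CH:9]>>COC(=O)C[c:4]1[n:8](-c2c(F)c(F)c(F)c(F)c2F)[n:1][n:2][cH:9]1`, and no bond has to be broken outright. The azide carries the pentafluorophenyl ring on N8, with N1 in the middle of the nitrogen chain and N2 at its end. The alkyne bears a hydrogen on C9 and, on C4, the methylene group of the methyl ester. With both new bonds in place, the atoms N8, N1, N2, C9 and C4 make up a five-membered ring, in which N1-N2 and C4-C9 remain. As drawn, from left to right, this step is a 1,3-dipolar cycloaddition of an azide to an alkyne. The saddle point and the minima on both sides were optimised at B3LYP-D3(BJ)/def2-SVP in the gas phase, and every other level below is a single point on those structures. How high is the barrier at the level of the optimisation, what reaction energy belongs to the whole step, and how far do these two numbers differ from one level to the next? The level is B3LYP-D3(BJ)/def2-SVP in the gas phase, the energies are given in electronic energy and a barrier is counted from the separated molecules, unless something else is named. The calculation finds a barrier that comes to 7.2 kcal/mol in electronic energy above the separated molecules at B3LYP-D3(BJ)/def2-SVP in the gas phase. The whole step carries a -74.5 kcal/mol reaction energy in electronic energy between the separate, relaxed molecules of the two sides at B3LYP-D3(BJ)/def2-SVP in the gas phase. Two single points then change the basis set alone. The first of them brings a barrier that comes to 5.8 kcal/mol in electronic energy above the separated molecules at B3LYP-D3(BJ)/6-31G(d)//B3LYP-D3(BJ)/def2-SVP in the gas phase. For the whole step it has a -76.3 kcal/mol reaction energy in electronic energy between the separate, relaxed molecules of the two sides at B3LYP-D3(BJ)/6-31G(d)//B3LYP-D3(BJ)/def2-SVP in the gas phase. How large is the shift of this barrier? Set against B3LYP-D3(BJ)/def2-SVP, B3LYP-D3(BJ)/6-31G(d)//B3LYP-D3(BJ)/def2-SVP lowers the barrier, counted from the separated molecules, by 1.4 kcal/mol; both barriers are in electronic energy in the gas phase. The second of them brings a barrier that comes to 13.0 kcal/mol in electronic energy above the separated molecules at B3LYP-D3(BJ)/def2-TZVP//B3LYP-D3(BJ)/def2-SVP in the gas phase. Its value for the whole step is a -65.4 kcal/mol reaction energy in electronic energy between the separate, relaxed molecules of the two sides at B3LYP-D3(BJ)/def2-TZVP//B3LYP-D3(BJ)/def2-SVP in the gas phase. And the shift in this case? Set against B3LYP-D3(BJ)/def2-SVP, B3LYP-D3(BJ)/def2-TZVP//B3LYP-D3(BJ)/def2-SVP raises the barrier, counted from the separated molecules, by 5.8 kcal/mol; both barriers are in electronic energy in the gas phase. Two further levels remain, B3LYP/6-31G(d) and M06-2X/def2-TZVP. What does the first of these give on the same structures? Its single point delivers a barrier that comes to 17.7 kcal/mol in electronic energy above the separated molecules at B3LYP/6-31G(d)//B3LYP-D3(BJ)/def2-SVP in the gas phase. The whole step there carries a -64.9 kcal/mol reaction energy in electronic energy between the separate, relaxed molecules of the two sides at B3LYP/6-31G(d)//B3LYP-D3(BJ)/def2-SVP in the gas phase. Set against B3LYP-D3(BJ)/def2-SVP, B3LYP/6-31G(d)//B3LYP-D3(BJ)/def2-SVP raises the barrier, counted from the separated molecules, by 10.5 kcal/mol; both barriers are in electronic energy in the gas phase. The last single point delivers a barrier that comes to 18.3 kcal/mol in electronic energy above the separated molecules at M06-2X/def2-TZVP//B3LYP-D3(BJ)/def2-SVP in the gas phase. For the whole step it has a -69.0 kcal/mol reaction energy in electronic energy between the separate, relaxed molecules of the two sides at M06-2X/def2-TZVP//B3LYP-D3(BJ)/def2-SVP in the gas phase. Set against B3LYP-D3(BJ)/def2-SVP, M06-2X/def2-TZVP//B3LYP-D3(BJ)/def2-SVP raises the barrier, counted from the separated molecules, by 11.1 kcal/mol; both barriers are in electronic energy in the gas phase.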